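The molecule `COC(=O)[C:9]1=[C:7]([Si](C)(C)C)[CH2:2][N:5]=[N:1][CH2:8]1` is a six-membered ring with two nitrogens side by side. An ester group sits on C9 and a trimethylsilyl group sits on C7, and these two carbons carry the ring's carbon-carbon double bond. C8 is a methylene joined to C9 and to N1. C2 is a methylene joined to C7 and to N5. The step as drawn is `COC(=O)[C:9]1=[C:7]([Si](C)(C)C)[CH2:2][N:5]=[N:1][CH2:8]1>>COC(=O)[C:9]([C:7]([Si](C)(C)C)=[CH2:2])=[CH2:8].[N:5]#[N:1]`.

The step drawn here, read from left to right, is a retro-Diels-Alder loss of dinitrogen from a 3,6-dihydropyridazine to a diene.

Which bonds change? C2-N5 breaks and C8-N1 breaks. C2-C7 rises to a double bond, C9-C8 rises to a double bond, N1-N5 rises to a triple bond, and C7-C9 drops to a single bond.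

What might one foresee from these structures? The forecaster reasoned that the loss of dinitrogen should make the step strongly downhill. A step of that kind should have an early transition state. The forecaster expected C8-N1 to run ahead of C2-N5. As C8-N1 lengthened, the ester group on C9 should accept electron density. The trimethylsilyl group on C7 should be a weaker stabiliser of the other side. The two cleavages should still overlap in a single stage, with one transition state and no intermediate. The forecaster reasoned that the barrier should lie below that of an all-carbon ring of the same kind, and that the ester and silyl groups should lower it a little further.

For the energies along the way, the level is B3LYP-D3(BJ)/def2-SVP in the gas phase and the energies are given in electronic energy, unless something else is named; a barrier is counted from the minimum at the reactant end of the path. Charges are IAO charges and bond orders are Wiberg bond orders in the IAO basis.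

The bonds to watch on the climb are C2-N5 and C8-N1: at 25% of the stretch of the path in which the bonds change the electronic energy at B3LYP-D3(BJ)/def2-SVP in the gas phase is 10.3 kcal/mol above the minimum at the reactant end of the path, with C2-N5 at 1.88 Å (bond order 0.58), C8-N1 at 1.73 Å (0.67).

Where does the transition state lie? The transition state lies at 29% of the stretch of the path in which the bonds change. The blind forecast that the transition state would be early does not hold: judged by how far the bond changes have come, the transition state is central.

How high is the climb? It comes to a barrier of 10.6 kcal/mol in electronic energy above the minimum at the reactant end of the path at B3LYP-D3(BJ)/def2-SVP in the gas phase. Beside it stands a barrier of 13.4 kcal/mol in electronic energy above the minimum at the reactant end of the path at ωB97M-V/def2-TZVP//B3LYP-D3(BJ)/def2-SVP in the gas phase. The blind forecast of 28.0 kcal/mol for the barrier in electronic energy above the minimum at the reactant end of the path at B3LYP-D3(BJ)/def2-SVP in the gas phase came out 17.4 kcal/mol too high.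

Do the two breaking bonds change together or one after the other? C2-N5 is half changed at 32% of the stretch of the path in which the bonds change, and C8-N1 is half changed at 38% of that stretch. The blind forecast that C8-N1 would change before C2-N5 along the path has the numbers leaning against it: they put C2-N5 ahead, though not by enough on every measure for a firm call. The forecast that the path would run in one stage holds: along the path the bonds change in one stage.

On the descent, look again at C2-N5 and C8-N1: at 77% of the stretch of the path in which the bonds change the electronic energy at B3LYP-D3(BJ)/def2-SVP in the gas phase is 9.7 kcal/mol below the minimum at the reactant end of the path, with C2-N5 at 2.36 Å (bond order 0.10), C8-N1 at 2.29 Å (0.11). At 77% of that stretch the path is not yet at its end: the energy there lies 19.2 kcal/mol above the minimum at the product end of the path. The calculation gives a reaction energy in electronic energy between the minima at the two ends of the path at B3LYP-D3(BJ)/def2-SVP in the gas phase that comes to -28.9 kcal/mol. With the geometries unchanged, a better level, ωB97M-V/def2-TZVP, gives this step a reaction energy of -34.1 kcal/mol.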